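I start with what is drawn. One partner is `CC[C:3](=[CH2:6])[CH:9]=[O:1]`. C3 carries an ethyl group, the methylene end C6 and the aldehyde carbon C9, and C9 carries O1. So the chain runs C6, C3, C9, O1, four atoms with two double bonds as drawn. The other partner is `C1C[CH:8]=[CH:5]1`, a four-membered ring whose double bond joins C5 and C8. Each of these two carbons has a ring methylene next to it.

Now the product, `CC[C:3]1=[CH:9][O:1][C@@H:8]2CC[C@@H:5]2[CH2:6]1`. C6-C5 forms. O1-C8 forms. C6-C3 drops to a single bond, C9-O1 drops to a single bond, C5-C8 drops to a single bond, and C3-C9 rises to a double bond. The reacting atoms form a ring of six at the transition state, and the path treated is the endo one. The four-membered ring stays and ends up fused to the new ring.

What would one expect from the structures alone? The forecaster reasoned that both new bonds would be made through one saddle point, in a single stage. It reasoned that the ethyl group on C3 would not steady charge enough to allow an intermediate. The forecaster thought that the bond between the two carbons would change before the bond to oxygen, since oxygen is the more electronegative end and its bond should come closer to the product. For the height of the climb, the forecaster argued that the four-membered alkene should be fairly reactive, but that neither partner should push the other along. With one bond expected to be further on than the other and a stable ring as product, the forecaster judged that the transition state would be central.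

Now I walk the path. I need conventions. For the energies, what follows is electronic energy at B3LYP-D3(BJ)/def2-SVP in the gas phase wherever nothing else is named, with each barrier counted from the complex of the two partners. For the bonds, bond orders are Wiberg bond orders in the IAO basis.

I look at the two gaps that must close, near the reactant end. 4% into the stretch of the path in which the bonds change, the electronic energy at B3LYP-D3(BJ)/def2-SVP in the gas phase stands at 7.4 kcal/mol above the complex of the two partners; C6-C5 is 2.57 Å long (bond order 0.08), O1-C8 is 2.57 Å long (0.05).

Next question: how high is the top? The calculation gives a barrier in electronic energy above the complex of the two partners at B3LYP-D3(BJ)/def2-SVP in the gas phase that comes to 17.9 kcal/mol. Single points on the same geometries yield a barrier in electronic energy above the complex of the two partners at ωB97M-V/def2-TZVP//B3LYP-D3(BJ)/def2-SVP in the gas phase that comes to 23.0 kcal/mol. As to the height, the blind forecast of 24.0 kcal/mol for the barrier in electronic energy above the complex of the two partners at B3LYP-D3(BJ)/def2-SVP in the gas phase lies 6.1 kcal/mol over the calculated value.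

Where on the path does that top sit? The transition state lies at 43% of the stretch of the path in which the bonds change. Regarding its position, the blind forecast that the transition state would be central does not hold: judged by how far the bond changes have come, the transition state is early.

What do the two new bonds do relative to each other? I note that at the transition state, C6-C5 is further along than O1-C8. Along the path, C6-C5 is half changed at 45% of the stretch of the path in which the bonds change, and O1-C8 is half changed at 61% of that stretch. On the sequence: the blind forecast that C6-C5 would change before O1-C8 along the path has the numbers leaning in its favour: they put C6-C5 ahead, though not by enough on every measure for a firm call.

How many stages are there? The forecast that the path would run in one stage holds: the path has a single stage.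

I finish at the product end and look at the same two contacts, now ring bonds. 100% into the stretch of the path in which the bonds change, the electronic energy at B3LYP-D3(BJ)/def2-SVP in the gas phase stands at 22.1 kcal/mol below the complex of the two partners; C6-C5 is 1.55 Å long (bond order 0.98), O1-C8 is 1.57 Å long (0.87).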